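Let us start at the reactant end of the path, where every bond still stands as drawn on the left of the board. Here is the whole step, with its labels: `Cl[C:5]#[N+:2][N-:3]c1ccccc1.C[C@H](C(F)F)[CH:1]=[O:7]>>C[C@H](C(F)F)[C@H:1]1[N:3](c2ccccc2)[N:2]=[C:5](Cl)[O:7]1`. As drawn, from left to right, this step is a 1,3-dipolar cycloaddition of a nitrile imine to a carbonyl group.

We read the left side atom by atom. In the first partner, C5 carries the chlorine and is joined to N2 by a triple bond. N2 has the positive formal charge. Next to it sits N3, with the negative formal charge and the phenyl ring. In the second partner, C1 is the carbonyl carbon, double-bonded to O7, and its neighbour is a stereocentre with a methyl group and a difluoromethyl group on it.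

Now the right side. Two new bonds appear in the drawing: C5-O7 forms, and N3-C1 forms. O7-C1 drops to a single bond. C5-N2 is drawn double here, where it was triple on the left. The chlorine stays on C5 and the phenyl ring stays on N3. Walking round the new ring we meet C1, N3, N2, C5, O7 and then C1 again, five atoms in all. C1 keeps its hydrogen and the side chain, and in the drawing C1 is now a stereocentre as well.

The drawing leaves two things open for us: where the highest point of the path lies, and how high it stands. For the numbers that come, unless the sentence names something else, read every energy as electronic energy at B3LYP-D3(BJ)/def2-SVP in the gas phase and every barrier as measured from the complex of the two partners. Also, the bond orders are of Wiberg's kind, in the IAO basis and the charges are IAO charges.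

Where along the path does the transition state lie? In the calculation, 41% of the stretch of the path in which the bonds change lies before the transition state. And how far have the two forming bonds come there? Here, at the transition state the two forming bonds stand, on average, at 27% of their change in bond order; under 40% counts as early and over 60% as late, so it is early; the per cent of the stretch measures something else, the place on the way. We keep our eyes on the pairs C5 and O7, N3 and C1, and on the energy. 41% of the way along the stretch of the path in which the bonds change, the electronic energy at B3LYP-D3(BJ)/def2-SVP in the gas phase lies 7.9 kcal/mol above the complex of the two partners; C5-O7 measures 2.02 Å (bond order 0.27), N3-C1 measures 2.21 Å (0.29).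

How high is the barrier, then? The calculation finds a barrier of 7.9 kcal/mol at B3LYP-D3(BJ)/def2-SVP in the gas phase, in electronic energy, above the complex of the two partners. Beside it we write a barrier of 9.0 kcal/mol at ωB97M-V/def2-TZVP//B3LYP-D3(BJ)/def2-SVP in the gas phase, in electronic energy, above the complex of the two partners. Along the path the bonds change in one stage.

On the far side of the transition state, what lengths do C5-O7 and N3-C1 reach? 97% of the way along the stretch of the path in which the bonds change, the electronic energy at B3LYP-D3(BJ)/def2-SVP in the gas phase lies 31.8 kcal/mol below the complex of the two partners; C5-O7 measures 1.39 Å (bond order 0.99), N3-C1 measures 1.61 Å (0.90). The path goes on beyond the point at 97% of that stretch: the energy there is still 13.4 kcal/mol above the minimum at the product end of the path. The step as a whole carries a reaction energy of -45.2 kcal/mol at B3LYP-D3(BJ)/def2-SVP in the gas phase, in electronic energy, between the minima at the two ends of the path. On the same geometries the more reliable ωB97M-V/def2-TZVP gives this step a reaction energy of -54.9 kcal/mol.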